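Exam question: for the step `C/[N+:3]([O-:5])=[CH:8]/C#N.C/[CH:4]=[N:1]/c1ccccc1>>C[N:3]1[O:5][C@H:4](C)[N:1](c2ccccc2)[C@H:8]1C#N`, follow the path from the reactant end to the product end, and say how high the barrier stands and where the transition state lies.

The answer starts at the drawn structures. The nitrone `C/[N+:3]([O-:5])=[CH:8]/C#N` has a methyl group on N3, which bears the formal positive charge, and O5 on that same nitrogen bears the formal negative charge. Next to N3 stands C8, joined to it by a double bond and carrying the cyano group and one hydrogen. The imine `C/[CH:4]=[N:1]/c1ccccc1` has a double bond between C4 and N1. C4 carries a methyl group and one hydrogen, and N1 carries the phenyl ring.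

The step drawn here, read from left to right, is a 1,3-dipolar cycloaddition of a nitrone to an imine.

Two bonds form: C8-N1 joins the carbon end of the nitrone to the nitrogen of the imine, and O5-C4 joins the oxygen of the nitrone to the carbon of the imine. N1-C4 drops to a single bond, and so does C8-N3. The product `C[C@H:4]1[O:5][N:3](C)[C@H:8](C#N)[N:1]1c1ccccc1` holds a five-membered ring. Around that ring, the methyl group stays on N3, the cyano group on C8, the phenyl ring on N1 and the other methyl group on C4. The formal charges on N3 and O5 are gone in the drawing of the product.

For the numbers that come next, two conventions apply. Unless something else is named, barriers are counted from the complex of the two partners and given in electronic energy, in the gas phase, at B3LYP-D3(BJ)/def2-SVP. The bond orders are of Wiberg's kind, in the IAO basis.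

Where do C8, N1, O5 and C4 stand near the start of the stretch in which the bonds change? In the calculation, at 1% of the stretch of the path in which the bonds change, the electronic energy at B3LYP-D3(BJ)/def2-SVP in the gas phase is 12.2 kcal/mol above the complex of the two partners, with C8-N1 at 2.79 Å (bond order 0.03), O5-C4 at 2.40 Å (0.07).

How high is the barrier? The calculation gives a barrier that comes to 27.3 kcal/mol above the complex of the two partners, in electronic energy at B3LYP-D3(BJ)/def2-SVP in the gas phase. Beside it stands a barrier that comes to 29.5 kcal/mol above the complex of the two partners, in electronic energy at ωB97M-V/def2-TZVP//B3LYP-D3(BJ)/def2-SVP in the gas phase.

Where does the transition state lie? The transition state lies at 52% of the stretch of the path in which the bonds change. Is that transition state early, central or late? Early or late is judged here by the bond orders: on average the two forming bonds have come 43% of their way at the transition state (early under 40%, late over 60%), which makes it central; the place on the way, in per cent of the stretch, is a second measure. At the transition state the reacting atoms form a ring of five atoms, and the shape is endo: the methyl group on C4 points to the side of N3. Along the path the bonds change in one stage.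

What stands at C8-N1 and O5-C4 beyond the transition state? Along the path, at 74% of the stretch of the path in which the bonds change, the electronic energy at B3LYP-D3(BJ)/def2-SVP in the gas phase is 19.8 kcal/mol above the complex of the two partners, with C8-N1 at 1.96 Å (bond order 0.58), O5-C4 at 1.56 Å (0.81).

The point at 74% of that stretch is not the path's end: its energy stands 26.1 kcal/mol above the minimum at the product end of the path. The step has a reaction energy that comes to -6.3 kcal/mol between the minima at the two ends of the path, in electronic energy at B3LYP-D3(BJ)/def2-SVP in the gas phase.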